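`C[C:1](=O)[O:2]/[CH:3]=[N:4]/C(F)F`

N4-C1 forms and O2-C1 breaks in this reaction: `C[C:1](=O)[O:2]/[CH:3]=[N:4]/C(F)F>>C[C:1](=O)[N:4](C(F)F)[CH:3]=[O:2]`. The step drawn here, read from left to right, is a Mumm rearrangement.

On the left stands an open-chain molecule. An acetyl group, with C1 as its carbonyl carbon and a methyl group on that carbon, is tied through O2 to C3, a carbon that carries one hydrogen and a double bond to N4. N4 carries a difluoromethyl group and has no bond to C1. On the right stands an imide: N4 holds three carbons, namely C1 of the acetyl group, C3, and the difluoromethyl carbon. C1 passes from O2 to N4. C3-O2 rises to a double bond, and C3 ends as a formyl carbon. C3-N4 drops to a single bond.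

A reaction energy is the difference between the reactant and the product, each at its lowest located minimum; the energies are electronic, in the gas phase; both levels are run on one set of geometries, from B3LYP-D3(BJ)/def2-SVP. For this step the calculation gives a reaction energy of -11.7 kcal/mol at B3LYP/def2-SVP and of -13.8 kcal/mol at B3LYP-D3(BJ)/def2-SVP: a shift of -2.1 kcal/mol. Among the 147 steps counted for this class, the same change of level shifts the reaction energy by -2.5 kcal/mol in the median, by -3.3 kcal/mol to -1.1 kcal/mol in eight of ten; this step, one of those counted, lies inside that span. With a further step of this class in hand, take 2.5 kcal/mol off its reaction energy at B3LYP/def2-SVP to estimate the one at B3LYP-D3(BJ)/def2-SVP; the margin is 1.4 kcal/mol, that span's farthest reach from its median; it is the shift's spread that the margin measures: how near either level comes to the true value is another matter. For this step the rule yields -11.7 kcal/mol less 2.5 kcal/mol, that is -14.2 kcal/mol; the value computed at B3LYP-D3(BJ)/def2-SVP is -13.8 kcal/mol; the difference, 0.4 kcal/mol, is inside the margin.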